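Reading the drawing of `C[C:1]1=[C:5](c2ccccc2Cl)[CH2:6][C:2](=O)[O:3][CH2:7]1` outward from the ring double bond, C1 carries a methyl group and C5 carries a chlorophenyl group, with the chlorine on the aryl carbon next to the point of attachment. C1 and C5 are the two carbons of that double bond, and each has a methylene neighbour in the ring: C7 on C1, C6 on C5. C7 is attached to the ring oxygen O3. C6 is attached to the carbonyl carbon C2, which also holds O3 and the carbonyl oxygen. The whole molecule is a six-membered cyclic ester with one carbon-carbon double bond in the ring, and the ester group forms the stretch of ring opposite that double bond. The methyl group and the aryl ring sit directly on the alkene carbons, while the chlorine stands on the aryl ring, outside the ring that reacts.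

The reaction as drawn, `C[C:1]1=[C:5](c2ccccc2Cl)[CH2:6][C:2](=O)[O:3][CH2:7]1>>C[C:1]([C:5](c1ccccc1Cl)=[CH2:6])=[CH2:7].O=[C:2]=[O:3]`, opens this ring at two places and gives two molecules. C6-C2 breaks and C7-O3 breaks. C6-C5 rises to a double bond, C1-C7 rises to a double bond, and O3-C2 rises to a double bond, while C5-C1 drops to a single bond.

The carbon product is the diene `C[C:1]([C:5](c1ccccc1Cl)=[CH2:6])=[CH2:7]`, in which C6 and C7 are the two methylene ends and C5 and C1 are the two inner carbons. The methyl group stays on C1 and the chlorophenyl group stays on C5, so these groups end up on neighbouring inner carbons of the diene, with the chlorine in its old place on the aryl ring. The other product is carbon dioxide, `O=[C:2]=[O:3]`: C2 is its carbon, and O3 and the old carbonyl oxygen are its two oxygens.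

For this reaction's class there is a card, counted over 38 reactions that we computed ourselves; as drawn, each is a retro-hetero-Diels-Alder loss of carbon dioxide from a 3,6-dihydro-2-pyranone to a diene, and each has a path that joins its two ends; all of them start from a 3,6-dihydro-2-pyranone with groups at positions 4 and 5, and have an aryl or hetaryl group as their varied group; the card was counted without this reaction, of which the same holds. A barrier counts from the minimum at the reactant end of the path; all energies are electronic, at ωB97M-V/def2-TZVP//B3LYP-D3(BJ)/def2-SVP in the gas phase. The card's barriers have a median of 44.5 kcal/mol, which is the card's estimate for this reaction; eight of ten lie between 43.0 kcal/mol and 48.5 kcal/mol. As an estimate for a member left out, the median of the others has a mean absolute error of 1.7 kcal/mol; for 71% of the members it lies within two kcal/mol. This reaction's barrier from the calculation itself is 45.4 kcal/mol. Against the card's middle eight tenths this barrier lies inside the span. The estimate is 0.9 kcal/mol too low; this miss is smaller than the card's mean error, 1.7 kcal/mol. At the saddle point, C6-C2: between 1.70 Å and 1.78 Å in eight of ten of the card's reactions, 1.75 Å in their median, which is the estimate, 1.73 Å in the calculation, 0.02 Å apart; C7-O3: between 2.17 Å and 2.25 Å in eight of ten of the card's reactions, 2.22 Å in their median, which is the estimate, 2.24 Å in the calculation, 0.02 Å apart. By how far its bonds have changed, this is a central transition state.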